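I start with the bonds in `C[C:6](/[CH:4]=[CH:5]/c1ccco1)=[N+:9]=[N-:1]>>C[C:6]1=[CH:4][C@H:5](c2ccco2)[N:1]=[N:9]1`. C5-N1 forms, and that is the one new bond as drawn. C5-C4 drops to a single bond. C4-C6 rises to a double bond. C6-N9 drops to a single bond. I read the chain off the left side: N1, N9, C6, C4, C5. N1 carries the formal negative charge and N9 the formal positive one. C6 holds the methyl group and C5 holds the furan ring. C5 is joined to N1 on the right, so the chain closes. The product has a new five-membered ring and no formal charges.

The step drawn here, read from left to right, is a 1,5-electrocyclisation of a vinyldiazo compound to a 3H-pyrazole.

Now I pin down what is open. What number do I call the barrier of this step? How far does it move when I change the kind of energy? How far with the level? How far with the medium? And where does the step end?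

Here the level is ωB97M-V/def2-TZVP//B3LYP-D3(BJ)/def2-SVP in the gas phase, energies are told in electronic energy and a barrier is measured from the minimum at the reactant end of the path, save where something else is named.

My reference for the climb to the saddle point is a barrier of 22.5 kcal/mol above the minimum at the reactant end of the path, in electronic energy at ωB97M-V/def2-TZVP//B3LYP-D3(BJ)/def2-SVP in the gas phase. I keep that number and go through the kinds of energy one at a time.

Zero-point energy comes next, and I write down a barrier of 21.6 kcal/mol above the minimum at the reactant end of the path, in electronic energy with zero-point energy at ωB97M-V/def2-TZVP//B3LYP-D3(BJ)/def2-SVP in the gas phase. Enthalpy is the next kind, and here the step has a barrier of 20.9 kcal/mol above the minimum at the reactant end of the path, in enthalpy at ωB97M-V/def2-TZVP//B3LYP-D3(BJ)/def2-SVP in the gas phase. Then I go to free energy, where the step has a barrier of 23.2 kcal/mol above the minimum at the reactant end of the path, in free energy (harmonic, 1 atm) at ωB97M-V/def2-TZVP//B3LYP-D3(BJ)/def2-SVP in the gas phase.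

The treatment after Grimme gives each vibration an entropy between that of a harmonic oscillator and that of a free rotor, closer to the rotor the softer the vibration, while zero-point energy and enthalpy stay harmonic. With that treatment I write down a barrier of 22.7 kcal/mol above the minimum at the reactant end of the path, in free energy (low modes after Grimme, 1 atm) at ωB97M-V/def2-TZVP//B3LYP-D3(BJ)/def2-SVP in the gas phase.

The standard state is the last switch of this kind. With harmonic modes I note a barrier of 23.2 kcal/mol above the minimum at the reactant end of the path, in free energy (harmonic, 1 M) at ωB97M-V/def2-TZVP//B3LYP-D3(BJ)/def2-SVP in the gas phase. With the low modes after Grimme I note a barrier of 22.7 kcal/mol above the minimum at the reactant end of the path, in free energy (low modes after Grimme, 1 M) at ωB97M-V/def2-TZVP//B3LYP-D3(BJ)/def2-SVP in the gas phase.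

Now I hold the structures still and change the level. Keeping the structures of the saddle point and of the minima on both sides as B3LYP-D3(BJ)/def2-SVP gave them, the barrier in electronic energy above the minimum at the reactant end of the path in the gas phase is 21.9 kcal/mol at B3LYP-D3(BJ)/def2-SVP, 20.7 kcal/mol at B3LYP/6-31G(d), 24.1 kcal/mol at M06-2X/6-31G(d), 22.2 kcal/mol at PBE0-D3(BJ)/def2-SVP and 22.5 kcal/mol at ωB97M-V/def2-TZVP.

I set each one against the level of the geometry, one at a time. In electronic energy in the gas phase, the change from B3LYP-D3(BJ)/def2-SVP to B3LYP/6-31G(d)//B3LYP-D3(BJ)/def2-SVP lowers the barrier, counted from the minimum at the reactant end of the path, by 1.2 kcal/mol. Next, in electronic energy in the gas phase, the change from B3LYP-D3(BJ)/def2-SVP to M06-2X/6-31G(d)//B3LYP-D3(BJ)/def2-SVP raises the barrier, counted from the minimum at the reactant end of the path, by 2.2 kcal/mol. For the remaining hybrid functional, in electronic energy in the gas phase, the change from B3LYP-D3(BJ)/def2-SVP to PBE0-D3(BJ)/def2-SVP//B3LYP-D3(BJ)/def2-SVP moves the barrier, counted from the minimum at the reactant end of the path, by 0.3 kcal/mol: the two values count as about the same.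

Last comes the medium, with two continuum models for each of two solvents. The barrier, counted from the minimum at the reactant end of the path, moves by 0.3 kcal/mol on the way from the gas phase into a conductor-like polarizable continuum model of acetonitrile, at B3LYP-D3(BJ)/def2-SVP, in electronic energy: the two values count as about the same. For the second model of that solvent, the barrier, counted from the minimum at the reactant end of the path, moves by 0.6 kcal/mol on the way from the gas phase into the SMD (solvation model based on density) continuum model of acetonitrile, at B3LYP-D3(BJ)/def2-SVP, in electronic energy: the two values count as about the same. Now I switch the solvent. The barrier, counted from the minimum at the reactant end of the path, moves by 0.1 kcal/mol on the way from the gas phase into a conductor-like polarizable continuum model of toluene, at B3LYP-D3(BJ)/def2-SVP, in electronic energy: the two values count as about the same. With its second model, the barrier, counted from the minimum at the reactant end of the path, moves by 0.3 kcal/mol on the way from the gas phase into the SMD (solvation model based on density) continuum model of toluene, at B3LYP-D3(BJ)/def2-SVP, in electronic energy: the two values count as about the same.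

That leaves the end of the step.

The step has a reaction energy that comes to -12.0 kcal/mol between the minima at the two ends of the path, in electronic energy at ωB97M-V/def2-TZVP//B3LYP-D3(BJ)/def2-SVP in the gas phase.

It also has a reaction energy that comes to -1.1 kcal/mol between the minima at the two ends of the path, in electronic energy at B3LYP-D3(BJ)/def2-SVP in the gas phase.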